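`C=CC[N+:9](=[CH2:6])[O-:7].N#CC[CH:3]=[CH2:8]>>C=CC[N:9]1[CH2:6][CH2:8][C@H:3](CC#N)[O:7]1`

`CC[N+:9](=[CH2:6])[O-:7].N#CC[CH:3]=[CH2:8]>>CC[N:9]1[CH2:6][CH2:8][C@@H:3](CC#N)[O:7]1`

The two reactions drawn here belong to one class: read from left to right, each is a 1,3-dipolar cycloaddition of a nitrone to an alkene.

The alkene partner is identical in the allyl member and the ethyl member: a terminal alkene with a double bond between C3 and C8, where C8 is the methylene end and C3 bears a cyanomethyl group. The nitrone core is identical as well: a methylene carbon, C6, is double-bonded to N9, which carries a formal positive charge, and O7, singly bonded to N9, carries a formal negative charge. In each reaction two bonds form, C6-C8 and O7-C3. No bond breaks as drawn; C6-N9 drops to a single bond, and C8-C3 drops to a single bond. The reacting atoms form a ring of five atoms in each transition state, endo with cyanomethyl as the reference group. The one group that is changed is the substituent on N9: an allyl group in the allyl member, an ethyl group in the ethyl member. N9 gains no bond and no bond to it is lost; it stands next to C6 and O7, each of which gains a new bond. The double bond of the allyl group stays as drawn in the product. Each product is an isoxazolidine, a saturated ring of five atoms running N9, C6, C8, C3, O7, with the cyanomethyl group on C3 and the member's own group on N9.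

For either member a barrier is the height above the separated molecules; two barriers that lie 1.0 kcal/mol or less apart count as too close to call; the level B3LYP-D3(BJ)/def2-SVP and the gas phase hold for every barrier here; both kinds of energy are asked on one set of geometries, optimised at B3LYP-D3(BJ)/def2-SVP, with the harmonic frequencies from there; a zero-point-corrected energy holds the electronic energy and the zero-point energy of the harmonic vibrations. In electronic energy the barrier is 3.8 kcal/mol for the allyl member and 5.7 kcal/mol for the ethyl member, a gap of 1.9 kcal/mol with the allyl member as the lower. In the zero-point-corrected energy, the allyl member has a barrier of 5.6 kcal/mol and the ethyl member one of 7.3 kcal/mol; the gap is 1.7 kcal/mol, and the lower barrier is the allyl member's. The allyl member's barrier moves by +1.8 kcal/mol from electronic energy to the zero-point-corrected energy, the ethyl member's by +1.6 kcal/mol; the gap, the ethyl member's barrier less the allyl member's, goes from +1.9 kcal/mol to +1.7 kcal/mol: a move of 0.2 kcal/mol. Over 161 counted pairs, made of 208 reactions of this class, the median size of a barrier's move is 1.6 kcal/mol, that of a gap's move 0.2 kcal/mol; 0.4 kcal/mol or less holds for eight of ten gaps; where the gap is called in electronic energy, in 97 pairs, the order holds in the zero-point-corrected energy in 88, turns in none and is too close to call in 9; the count holds this pair too. For a further pair of this class, the gap in the zero-point-corrected energy is estimated as the gap in electronic energy, plus or minus 0.4 kcal/mol in eight cases of ten; a single barrier is another matter: its median move, 1.6 kcal/mol, is at least twice the gap's, 0.2 kcal/mol; how true the harmonic treatment is lies outside these numbers. This pair's gap moves by 0.2 kcal/mol, within the 0.4 kcal/mol that eight of ten keep; the pair's order holds: the allyl member has the lower barrier in electronic energy and in the zero-point-corrected energy.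

How often such an estimate holds was counted on some computed cases of the class; for further cases it may hold less often.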